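`CC(C)(C)OC(=O)[CH:7]=[N+:4]=[N-:2].CS[CH:8]=[CH2:9]`

Five atoms make up the ring in which everything happens here: C7, N4 and N2 from the diazo ester, C8 and C9 from the vinyl sulfide. The diazo partner is `CC(C)(C)OC(=O)[CH:7]=[N+:4]=[N-:2]`, with the tert-butyl ester group attached to C7 and the chain of C7, N4 and N2 running out to the terminal nitrogen. The alkene partner is `CS[CH:8]=[CH2:9]`, where C8 carries the methylthio group and C9 is the plain methylene end. The product is `CS[C@@H:8]1[N:2]=[N:4][C@H:7](C(=O)OC(C)(C)C)[CH2:9]1`, a five-membered ring holding two nitrogen atoms joined by a double bond.

Reading the drawings, two new bonds close that ring. C7-C9 forms, linking the ester-bearing carbon to the methylene end. N2-C8 forms, linking the terminal nitrogen to the sulfur-bearing carbon. Inside the partners, C7-N4 drops to a single bond, and C9-C8 drops to a single bond as well. The sulfur group and the ester group end up on ring carbons separated by the methylene carbon C9.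

That leaves the questions a bench chemist wants settled. How high is the climb? Where on the path does the top of the hill come? Does the ring close in one go or is there a stop on the way? And how do the two new bonds stand at each end of the journey?

A few conventions are needed for the walk along the path: charges are IAO charges and bond orders are Wiberg bond orders in the IAO basis, and what follows is electronic energy at B3LYP-D3(BJ)/def2-SVP in the gas phase wherever nothing else is named, with each barrier counted from the complex of the two partners.

Start at the reactant end and look at the two gaps that have to close, one between C7 and C9, the other between N2 and C8. There, 2% into the stretch of the path in which the bonds change, the electronic energy at B3LYP-D3(BJ)/def2-SVP in the gas phase stands at 9.4 kcal/mol above the complex of the two partners; C7-C9 is 2.61 Å long (bond order 0.06), N2-C8 is 2.63 Å long (0.05).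

The next thing to look for is the top of the hill. In the calculation, the transition state comes at 39% of the stretch of the path in which the bonds change, and judged by how far the bond changes have come, the transition state is early. The height at that place comes out as a 20.9 kcal/mol barrier in electronic energy above the complex of the two partners at B3LYP-D3(BJ)/def2-SVP in the gas phase. A single-point energy on the same geometry gives a 23.2 kcal/mol barrier in electronic energy above the complex of the two partners at ωB97M-V/def2-TZVP//B3LYP-D3(BJ)/def2-SVP in the gas phase.

What about a stop on the way? As computed, the path has a single stage. For the progress of each new bond, C7-C9 reaches half of its change at 45% of the stretch of the path in which the bonds change, while N2-C8 reaches half of its change at 53% of that stretch.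

Finally, go to the product end and look again at the same two contacts, now ring bonds, and at where the energy has gone relative to the starting complex. Here, 96% into the stretch of the path in which the bonds change, the electronic energy at B3LYP-D3(BJ)/def2-SVP in the gas phase stands at 12.0 kcal/mol below the complex of the two partners; C7-C9 is 1.57 Å long (bond order 0.95), N2-C8 is 1.68 Å long (0.87).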